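`CC(=O)O[C:7](=[CH2:2])[CH2:8][O:6][C:9](N(C)C)=[S:3]`

S3-C2 has to be made and O6-C8 has to be broken in `CC(=O)O[C:7](=[CH2:2])[CH2:8][O:6][C:9](N(C)C)=[S:3]>>CC(=O)O[C:7]([CH2:2][S:3][C:9](N(C)C)=[O:6])=[CH2:8]`. The step drawn here, read from left to right, is a concerted [3,3] rearrangement of an O-allylic thiono compound to the S-allylic thiolo compound. The reactant has a terminal double bond between C7 and C2, with C2 as an unsubstituted methylene end. C7 bears an acetoxy group, attached through its ester oxygen, and is also bonded to the methylene carbon C8. C8 carries O6, and O6 is bonded to the thiocarbonyl carbon C9, which bears a dimethylamino group and is double-bonded to S3. S3 and C2 are the two ends of a chain of six atoms: S3, C9, O6, C8, C7 and C2. In the same step, C9-O6 rises to a double bond, S3-C9 drops to a single bond, C8-C7 rises to a double bond and C7-C2 drops to a single bond. The product `[CH2:8]=[C:7]([CH2:2][S:3][C:9](=[O:6])N(C)C)OC(C)=O` has a carbonyl group at C9, which is bonded to S3, and a new methylene end at C8.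

Geometries from B3LYP-D3(BJ)/def2-SVP; on them electronic energies in the gas phase, barriers from the reactant at its lowest located minimum. Between B3LYP-D3(BJ)/def2-SVP and ωB97M-V/def2-TZVP this step's barrier moves by +5.8 kcal/mol: from 30.5 kcal/mol to 36.3 kcal/mol. Over 201 steps of the class, computed alike, that change has a median of +5.1 kcal/mol; its middle eight tenths run from +4.1 kcal/mol to +5.8 kcal/mol: this step lies at the upper edge of that span. What carries over to a next step computed alike is the barrier at B3LYP-D3(BJ)/def2-SVP plus the class's median, with an allowance of 1.0 kcal/mol, as an estimate of the barrier at ωB97M-V/def2-TZVP: the sum lay that near in eight of ten or more of the steps counted. Taken as it is, this step's barrier at B3LYP-D3(BJ)/def2-SVP misses the one at ωB97M-V/def2-TZVP by 5.8 kcal/mol; once the median is added the distance is 0.7 kcal/mol (the sum: 35.6 kcal/mol): within the allowance. This step is itself among the 201 steps counted.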